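Exam question: which bonds have to be made and which have to be lost in `COC(=O)[N-:2]/[N+:5](C)=[N:4]/C.N#CC[CH:3]=[CH2:8]>>COC(=O)[N:2]1[N:5](C)[N:4](C)[CH2:8][C@H:3]1CC#N`, and what sits at the atoms that carry them?

As drawn, from left to right, this step is a 1,3-dipolar cycloaddition of an azimine to an alkene.

Answer: N4-C8 and N2-C3 have to be made, and these two new bonds join the two molecules into one. No link between two atoms is lost outright. What goes is one bond of each double bond: N4-N5 drops to a single bond, and C8-C3 drops to a single bond.

The molecule on the left is an open chain of three nitrogen atoms, neutral overall, with N5 in the middle. It is drawn with a formal negative charge on N2 and a formal positive charge on N5, and N5 carries a methyl group. The molecule beside it is a terminal alkene, with C8 as its methylene end and C3 as the inner alkene carbon.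

N2, the chain end carrying the methoxycarbonyl group, takes C3, the alkene carbon carrying the cyanomethyl group. N4, the chain end carrying the second methyl group, takes the methylene end C8.

The product side holds one molecule, a saturated five-membered ring of three nitrogen atoms and two carbon atoms. The formal charges of N2 and N5 are gone there, and C3 is drawn as a stereocentre with one defined configuration.

The class is one in which two molecules become one; both reaction energies are differences between the separate, relaxed molecules of the two sides, product side less reactant side; a single level serves throughout, B3LYP-D3(BJ)/def2-SVP in the gas phase, for geometries and harmonic frequencies too.

This step has an electronic reaction energy of -47.9 kcal/mol; with zero-point energy it stands at -43.4 kcal/mol: a correction of +4.5 kcal/mol.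

Zero-point energy is what vibrations hold even at absolute zero; where two molecules join, part of their translation and rotation turns into new vibrations, which add to the product side's zero-point energy.

Leaving the class aside and counting all 22,029 computed steps in which two molecules become one, none larger than 28 non-hydrogen atoms, the median correction is +4.5 kcal/mol, four in five from +3.4 kcal/mol to +5.6 kcal/mol; for a similar step of a class not counted here: add 4.5 kcal/mol to its electronic reaction energy; margin 1.1 kcal/mol. That margin comes from the classes counted, most of them cycloadditions, and holds less often outside them.

The 232 steps counted for this class have their median correction at +4.6 kcal/mol, and four in five of the corrections lie between +4.2 kcal/mol and +5.1 kcal/mol; this step lies inside that range.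

The finer rule puts the reaction energy with zero-point energy of a further step of the class at its electronic reaction energy plus 4.6 kcal/mol, margin 0.5 kcal/mol, that range's farthest reach from its median; such a margin covers the correction alone and says nothing of how accurate either reaction energy is.

On this step the rule by the count of molecules gives -43.4 kcal/mol, which is the computed value to the tenth.

With the class's median instead, -47.9 kcal/mol plus 4.6 kcal/mol makes -43.3 kcal/mol, 0.1 kcal/mol away from the computed -43.4 kcal/mol, inside the class's margin of 0.5 kcal/mol; on this step the rule by the count of molecules is the closer of the two.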